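`C=[CH:8][N@H+:1](CN)[O-:7]`

Reading the reactant as drawn: N1 carries four substituents, namely one hydrogen, a vinyl group through C8, an aminomethyl group and O7, and O7 has no other partner. The step as drawn: `C=[CH:8][N@H+:1](CN)[O-:7]>>C=[CH:8][O:7][NH:1]CN`. In this step a carbon-oxygen bond forms and a carbon-nitrogen bond breaks; the steps of its class, steps that start from one molecule, taken from a public data set and computed anew, all share this pattern of bonds between the same elements. In the steps of one class the same bonds change and the same ones share an atom; the members have at most 10 non-hydrogen atoms.

The reactant is a single molecule with two formal charges, plus on N1 and minus on O7, and it is neutral overall. With four different substituents, N1 is a stereocentre, and the drawing gives it a definite configuration. C8 is the inner carbon of the vinyl group: it bears one hydrogen, is double-bonded to the terminal methylene carbon and has N1 as its third partner. The aminomethyl group joins N1 through its methylene carbon and ends in an amino group. C8 and O7 are both attached to N1, so the two atoms that become bonded start out as neighbours of the same nitrogen. In this step C8-O7 forms and N1-C8 breaks. What is new in `C=[CH:8][O:7][NH:1]CN` is the C8-O7 bond: C8 now bears O7 in place of N1, O7 is a neutral oxygen between C8 and N1, and N1 is a neutral nitrogen with three partners.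

Both barriers are electronic energies in the gas phase, counted from the minimum at the reactant end of the path, on geometries from B3LYP-D3(BJ)/def2-SVP. The barrier of this step: 30.9 kcal/mol at M06-2X/def2-TZVP; 30.8 kcal/mol at ωB97M-V/def2-TZVP; the move, -0.1 kcal/mol. Of its class 145 steps are computed alike: for them that move has a median of -2.1 kcal/mol, and eight of ten lie between -3.2 kcal/mol and +0.1 kcal/mol: this step lies inside that span. The class's median move, -2.1 kcal/mol, is smaller than the allowance, so it is the allowance that counts; for a next step computed alike expect the barrier at ωB97M-V/def2-TZVP within 2.2 kcal/mol of its barrier at M06-2X/def2-TZVP plus the class's median: of the steps counted, eight of ten or more bear that out. With nothing added this step's barriers at M06-2X/def2-TZVP and at ωB97M-V/def2-TZVP lie 0.1 kcal/mol apart; the sum with the median, 28.8 kcal/mol, is 2.0 kcal/mol off, within the allowance; on this step the median added makes the miss larger, not smaller. The 145 steps counted include this step.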